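I start with what is drawn. The reactant is `[H]/N=[C:4](/[CH:8]=[CH:3]\C)[N:6](C)C`. C4 carries three things: an imine nitrogen with its hydrogen, the dimethylamino nitrogen N6, and the vinyl carbon C8. C8 is double-bonded to C3, and C3 bears a methyl group. So N6 sits two carbons away from C3, with C4 and C8 between them.

Now the product, `C[CH:3]([CH:8]=[C:4]=N)[N:6](C)C`. N6 still has its two methyl groups, but it is attached to C3. C3 keeps its methyl group and its hydrogen. I write down what has to happen. N6-C3 forms. N6-C4 breaks. C8-C3 drops to a single bond. C4-C8 rises to a double bond. C4 then holds two double bonds, one to C8 and one to the outer nitrogen. The amino group has walked from one end of a three-carbon chain to the other.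

Which atoms take part at the saddle point? N6, C4, C8 and C3. At the saddle point these reacting atoms form a ring of four atoms.

How high is the climb over that ring? How does the product end of the path compare with the reactant end? And how does the answer depend on the level that is asked? I need a convention before any energy: unless something else is named, an energy here is an electronic energy at B3LYP-D3(BJ)/def2-SVP in the gas phase, and a barrier is counted from the minimum at the reactant end of the path.

I take the geometry's own level to begin with. The calculation gives a barrier of 59.9 kcal/mol in electronic energy above the minimum at the reactant end of the path at B3LYP-D3(BJ)/def2-SVP in the gas phase. For the two ends of the path it finds a 19.1 kcal/mol reaction energy in electronic energy between the minima at the two ends of the path at B3LYP-D3(BJ)/def2-SVP in the gas phase.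

Next I keep the basis set and leave out the dispersion term. This single point yields a barrier of 60.9 kcal/mol in electronic energy above the minimum at the reactant end of the path at B3LYP/def2-SVP//B3LYP-D3(BJ)/def2-SVP in the gas phase. Beside it stands a 19.0 kcal/mol reaction energy in electronic energy between the minima at the two ends of the path at B3LYP/def2-SVP//B3LYP-D3(BJ)/def2-SVP in the gas phase.

Then the third level, with another functional and another basis set. Here the computed values are a barrier of 59.9 kcal/mol in electronic energy above the minimum at the reactant end of the path at ωB97M-V/def2-TZVP//B3LYP-D3(BJ)/def2-SVP in the gas phase and an 18.0 kcal/mol reaction energy in electronic energy between the minima at the two ends of the path at ωB97M-V/def2-TZVP//B3LYP-D3(BJ)/def2-SVP in the gas phase.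

What is the shift against the level of the geometry? Set against B3LYP-D3(BJ)/def2-SVP, ωB97M-V/def2-TZVP//B3LYP-D3(BJ)/def2-SVP moves the barrier, counted from the minimum at the reactant end of the path, by 0.0 kcal/mol, which counts as about the same, both in electronic energy in the gas phase.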